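Question: for the step `[H]/[N:5]=[CH:2]/[C:3]1(N)C[N:6]1[OH:8]>>N/[C:3](C[N:6]=[O:8])=[CH:2]/[NH2:5]`, how high is the barrier, how long are the two bonds to the migrating hydrogen at the saddle point, and where along the path does that saddle point lie?

The forecaster thought first of a ring-opening fragmentation in which a hydrogen is handed over while the three-membered ring comes apart. The drawn structures set the frame. In `[H]/[N:5]=[CH:2]/[C:3]1(N)C[N:6]1[OH:8]` the ring nitrogen N6 carries a hydroxyl group, O8 with H8. The ring carbon C3 carries an amino group and the imine arm made of C2 and N5. In `N/[C:3](C[N:6]=[O:8])=[CH:2]/[NH2:5]` the former H8 stands on N5, the small ring is gone, C2-C3 has become a double bond, C2-N5 has become a single bond, and N6 is doubly bonded to O8. N5-H8 forms, while O8-H8 breaks and C3-N6 breaks. The reacting atoms H8, O8, N6, C3, C2 and N5 make a ring of six atoms at the transition state.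

The forecaster reasoned that the ring bond to be cut should be weak. It reasoned further that the amino group on C3 should steady positive character growing there as the ring bond lengthens. Both points were expected to bring the barrier down relative to ordinary fragmentations of this type. Against that, the forecaster argued that the cyclic arrangement would be constrained, because one of its edges is the small ring. It also thought that the hydrogen would have to sit partway between its two heteroatoms. From this balance the forecaster expected a barrier toward the bottom of the usual range for this reaction type. The forecaster assumed an energy-releasing step, driven by the cleavage of the ring bond and not by the hydrogen transfer. The saddle point should then come before the hydrogen is halfway across. The forecaster pictured the bond from oxygen as only somewhat stretched and the bond to nitrogen as still long, so it expected an early transition state.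

Now the calculation, geometry first. The optimised reactant has an O8-H8 distance of 0.99 Å at the reactant end of the path, and at the saddle point the same pair of atoms shows an O8-H8 distance of 1.11 Å at the transition state. For this bond, the forecast of 1.12 Å for O8-H8 came out 0.01 Å too long, which counts as a hit. On the receiving side, the structure has an N5-H8 distance of 1.38 Å. The forecast of 1.38 Å for N5-H8 came out exactly right, which counts as a hit. The ring bond goes from a C3-N6 distance of 1.52 Å at the reactant end of the path to a C3-N6 distance of 1.99 Å at the transition state. The saddle point carries a single imaginary frequency of 669i cm-1, and in that motion N5-H8 makes up 64% of the stretching of the three forming and breaking bonds in the imaginary mode, while C3-N6 makes up 2% of the stretching of the three forming and breaking bonds in the imaginary mode.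

The energy comes next. A word on conventions: energies are given in electronic energy at ωB97M-V/def2-TZVP//B3LYP-D3(BJ)/def2-SVP in the gas phase, unless something else is named, and a barrier is counted from the minimum at the reactant end of the path. The climb from `[H]/N=C/C1(N)CN1O` comes out as a barrier of 15.2 kcal/mol in electronic energy above the minimum at the reactant end of the path at ωB97M-V/def2-TZVP//B3LYP-D3(BJ)/def2-SVP in the gas phase. As to the height, the blind forecast of 27.0 kcal/mol for the barrier in electronic energy above the minimum at the reactant end of the path at ωB97M-V/def2-TZVP//B3LYP-D3(BJ)/def2-SVP in the gas phase came out 11.8 kcal/mol too high. Across the whole step the computed result is a reaction energy of -3.4 kcal/mol in electronic energy between the minima at the two ends of the path at ωB97M-V/def2-TZVP//B3LYP-D3(BJ)/def2-SVP in the gas phase.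

What remains is the place of the saddle point on the path, which is read from bond orders; the bond orders are of Wiberg's kind, in the IAO basis and the charges are IAO charges, at B3LYP-D3(BJ)/def2-SVP. For the hydrogen transfer, N5-H8 has made 32% of its change in bond order at the transition state, and O8-H8 has made 32% of its change in bond order. For the ring opening, C3-N6 has made 59% of its change in bond order. Over all of them, on average the three forming and breaking bonds stand at 41% of their change in bond order. On the position, the blind forecast that the transition state would be early does not hold: the saddle point is central.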